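`CC(=O)N(C)[CH2:5][CH2:6][O:1][CH:3]=[O:2]`

One thing changes between my two structures: the group on C5. I start with the acetyl(methyl)amino member: `CC(=O)N(C)[CH2:5][CH2:6][O:1][CH:3]=[O:2]>>CC(=O)N(C)[CH:5]=[CH2:6].[O:1]=[CH:3][OH:2]`. Then I write the 4-(methoxycarbonyl)phenyl member beside it: `COC(=O)c1ccc([CH2:5][CH2:6][O:1][CH:3]=[O:2])cc1>>COC(=O)c1ccc([CH:5]=[CH2:6])cc1.[O:1]=[CH:3][OH:2]`. Everything else is the same formate chain.

I read the bonds off the drawings. H5-C5 breaks, H5-O2 forms and C6-O1 breaks, all in the same step. C5-C6 rises to a double bond, O1-C3 rises to a double bond, and C3-O2 drops to a single bond. One side ends as an alkene, and the other as formic acid, `[O:1]=[CH:3][OH:2]`, in both members. At the transition state the reacting atoms form a ring of six atoms: H5, C5, C6, O1, C3 and O2.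

Now I place the change. The varied group sits directly on C5, a ring atom whose bond to H5 breaks. It is attached to a reacting atom itself.

That leaves my questions. How high is the barrier with each group? What charge does C5 carry at the transition state? What happens at O1 and O2, the two oxygens?

I need energies now. Unless something else is named, an energy here is an electronic energy at ωB97M-V/def2-TZVP on geometries from B3LYP-D3(BJ)/def2-SVP in the gas phase, and a barrier is counted from the reactant at its lowest located minimum. In the calculation, going from the 4-(methoxycarbonyl)phenyl member to the acetyl(methyl)amino member raises the barrier in electronic energy above the reactant at its lowest located minimum at ωB97M-V/def2-TZVP//B3LYP-D3(BJ)/def2-SVP in the gas phase by 7.1 kcal/mol, from 49.8 kcal/mol to 56.9 kcal/mol. I keep a second pair of barriers in view: the barrier in electronic energy above the reactant at its lowest located minimum at B3LYP-D3(BJ)/def2-SVP in the gas phase for the 4-(methoxycarbonyl)phenyl member, 45.1 kcal/mol, is lower than that for the acetyl(methyl)amino member, 53.0 kcal/mol.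

I turn to the inside of each transition state. By bond order is meant the Wiberg bond order in the IAO basis, by charge the IAO charge, at B3LYP-D3(BJ)/def2-SVP. I begin at the atom that carries the group. What charge sits on C5? The charge on C5 at the transition state of the 4-(methoxycarbonyl)phenyl member, -0.34 e, is more negative than that at the transition state of the acetyl(methyl)amino member, -0.21 e.

I move on around the ring. H5 is on its way to O2, and O1 is on its way off C6. How do H5-O2 and C6-O1 stand against each other in the 4-(methoxycarbonyl)phenyl member? At the transition state of the 4-(methoxycarbonyl)phenyl member, C6-O1 and H5-O2 are about equally far along.

Now the oxygens, one at a time. What charge sits on O2, the atom taking up H5? The charge on O2 at the transition state of the 4-(methoxycarbonyl)phenyl member, -0.44 e, is more positive than that at the transition state of the acetyl(methyl)amino member, -0.47 e. I note it and go on to the other oxygen.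

What about the remaining measures of the reacting atoms and bonds? The two members are about the same in the mean share of their change in bond order that the three forming and breaking bonds have made, the charge on H5, the charge on C6 and the synchronicity, all at the transition state. Where on the path does each saddle point stand? The transition state is central in both members. And where does the step end? The reaction energy in electronic energy between the separate, relaxed molecules of the two sides at ωB97M-V/def2-TZVP//B3LYP-D3(BJ)/def2-SVP in the gas phase for the 4-(methoxycarbonyl)phenyl member, 16.2 kcal/mol, is higher than that for the acetyl(methyl)amino member, 13.6 kcal/mol.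

One charge is still open. Does the charge on O1 at the transition state go along with the barrier here? In this pair the lower barrier in electronic energy above the reactant at its lowest located minimum at ωB97M-V/def2-TZVP//B3LYP-D3(BJ)/def2-SVP in the gas phase goes with the less negative charge on O1 at the transition state.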